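`C[C:4](CO)=[CH2:9].CC(C)[C:3](=[O:2])[O:6][OH:10]>>C[C@:4]1(CO)[CH2:9][O:10]1.CC(C)[C:3]([OH:2])=[O:6]`

`C[C:4](CO)=[CH2:9].Fc1c(F)c(F)c([C:3](=[O:2])[O:6][OH:10])c(F)c1F>>C[C@:4]1(CO)[CH2:9][O:10]1.Fc1c(F)c(F)c([C:3]([OH:2])=[O:6])c(F)c1F`

One class holds both reactions shown: taken from left to right as drawn, either one is an epoxidation of an alkene by a peracid (the Prilezhaev reaction).

One group is swapped between the two reactions: the isopropyl member carries an isopropyl group on C3, and the pentafluorophenyl member carries a pentafluorophenyl ring on that same carbon. The left-hand side of each reaction holds two molecules. One is an alkene, identical in both members, with a double bond from C4 to the methylene end C9; C4 also bears a methyl group and a hydroxymethyl group. The other is a peracid, in which C3 is double-bonded to O2 and single-bonded to O6, and the chain runs on from O6 to O10 and then H10. The right-hand side also holds two molecules: an epoxide, which is a three-membered ring, and a carboxylic acid. In both members, the new bonds are C9-O10, C4-O10 and H10-O2, while O10-H10 and O10-O6 are gone. C9-C4 drops to a single bond, C3-O2 drops to a single bond, and O6-C3 rises to a double bond. The changed group sits on C3 of the peracid on the left and on C3 of the acid on the right. C3 is itself an atom whose bonds change, so the group sits directly on one. O2 and O6 are next to C3, and O10 stands one atom beyond O6.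

The same structures, those optimised at B3LYP-D3(BJ)/def2-SVP, are used at both levels; lower means further towards the negative; at 1.0 kcal/mol or less apart, two reaction energies are too close to call; for both members the reaction energy is taken between the separate, relaxed molecules of the two sides, right-hand side less left-hand side; the reaction energies compared are electronic ones, for the gas phase.

At M06-2X/def2-TZVP the reaction energy of the isopropyl member is -56.3 kcal/mol and that of the pentafluorophenyl member -58.2 kcal/mol: the pentafluorophenyl member is lower in reaction energy by 1.9 kcal/mol.

At ωB97M-V/def2-TZVP, -53.0 kcal/mol is computed as the reaction energy of the isopropyl member, -54.8 kcal/mol as that of the pentafluorophenyl member, so that the pentafluorophenyl member lies 1.8 kcal/mol lower.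

The difference, the pentafluorophenyl member's reaction energy less the isopropyl member's, is itself a reaction energy: that of a formal exchange, the pentafluorophenyl member's reaction run forwards and the isopropyl member's run backwards.

The shifts from M06-2X/def2-TZVP to ωB97M-V/def2-TZVP are +3.3 kcal/mol (the isopropyl member) and +3.4 kcal/mol (the pentafluorophenyl member); that takes the difference from -1.9 kcal/mol to -1.8 kcal/mol: a change of 0.1 kcal/mol.

For 570 pairs from 412 reactions of the class, the median sizes are 3.1 kcal/mol for the shift of a reaction energy and 0.1 kcal/mol for the change of a difference; in eight pairs out of ten the change stays at 0.4 kcal/mol or less; of 315 pairs with a lower member at M06-2X/def2-TZVP, that member is still the lower at ωB97M-V/def2-TZVP in 292, the other one in none, and the call is too close in 23; that count includes this pair.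

On a further pair from this class, the difference at M06-2X/def2-TZVP serves as the estimate at ωB97M-V/def2-TZVP, to within 0.4 kcal/mol eight times out of ten; in 292 of the 315 ranked pairs the lower member stays the same; for a single reaction energy the median shift is 3.1 kcal/mol, two times the difference's 0.1 kcal/mol or more; whether either level is right in itself, these counts do not say.

In this pair the difference changes by 0.1 kcal/mol, within the rule's 0.4 kcal/mol; the pentafluorophenyl member stays the lower member, at M06-2X/def2-TZVP and at ωB97M-V/def2-TZVP.

How often such an estimate holds was counted on some computed cases of the class; for further cases it may hold less often.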